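`CCC(=O)c1cccc([C:1]#[N+:2][S-:5])c1.[CH:3]#[CH:8]`

Study notes on this step. C1 carries a benzene ring, and that ring holds a propanoyl group meta to C1. The next atom along from C1 is N2, with a formal positive charge, and S5 at the end of the chain has a formal negative charge. On the other partner, C3 and C8 each bear one hydrogen and are joined to each other. The step as drawn: `CCC(=O)c1cccc([C:1]#[N+:2][S-:5])c1.[CH:3]#[CH:8]>>CCC(=O)c1cccc(-[c:1]2[n:2][s:5][cH:8][cH:3]2)c1`. As drawn, from left to right, this step is a 1,3-dipolar cycloaddition of a nitrile sulfide to an alkyne.

The nitrile sulfide `CCC(=O)c1cccc([C:1]#[N+:2][S-:5])c1` brings the chain of C1, N2 and S5, with a triple bond from C1 to N2 and a single bond from N2 to S5. The alkyne `[CH:3]#[CH:8]` brings C3 and C8, joined by a triple bond. The two ends of the chain are C1 and S5, and these are the atoms that bond to the alkyne carbons. Two bonds form: C1-C3 and S5-C8. C1-N2 is drawn triple on the left and is a double bond in a Kekulé drawing of the product. C3-C8 is likewise triple on the left and double in that drawing. The nitrogen-sulfur bond is single on both sides, and the propanoyl group is the same on both sides. The formal charges on N2 and S5 are gone in the neutral product `CCC(=O)c1cccc(-[c:1]2[cH:3][cH:8][s:5][n:2]2)c1`. What is new in it is a five-membered ring of three carbons, one nitrogen and one sulfur, an isothiazole. In that ring C1 bears the aryl group, while C3 and C8 each bear their hydrogen.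

Gas phase, electronic energies, barriers from the separated molecules; the geometries come from B3LYP-D3(BJ)/def2-SVP. This step's barrier reads 7.6 kcal/mol at B3LYP-D3(BJ)/def2-SVP and 11.4 kcal/mol at ωB97M-V/def2-TZVP, a move by +3.8 kcal/mol. Among the 298 steps of its class computed alike the median move is +3.9 kcal/mol; between +3.2 kcal/mol and +5.3 kcal/mol lie eight of ten: this step lies inside that span. A next step of this class computed alike: its barrier at B3LYP-D3(BJ)/def2-SVP plus the class's median, give or take 1.4 kcal/mol, is what to expect at ωB97M-V/def2-TZVP: it held in eight of ten or more of these steps. Held against this step: the sum, 11.5 kcal/mol, lies 0.1 kcal/mol from the barrier at ωB97M-V/def2-TZVP, 11.4 kcal/mol: inside the allowance.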